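`C[C:9]1=[N:5][CH2:8][C:7]1=O`

One bond has to be broken in this reaction: C8-C7, the link between the methylene carbon and the carbonyl carbon. No new bond is made between atoms that were apart. The other three ring bonds are redistributed. C9-C7 rises to a double bond, C9-N5 drops to a single bond, and C8-N5 rises to a double bond. The reactant `C[C:9]1=[N:5][CH2:8][C:7]1=O` is a ring of four atoms, N5, C8, C7 and C9, in which C9 carries a methyl group and C7 carries the carbonyl oxygen. The product `C[C:9]([N:5]=[CH2:8])=[C:7]=O` is an open chain. In it C7 is doubly bonded both to its oxygen and to C9, and N5 joins C9 to a terminal methylene group. At the saddle point the reacting atoms form a ring of four atoms, the same four that make up the ring of the reactant.

Three questions are open for this case. How long is C8-C7, and what is left of it, at successive places along the path? Where on that path does the transition state lie? How high is the barrier?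

Two conventions come before any number. For the electronic descriptors, charges are IAO charges and bond orders are Wiberg bond orders in the IAO basis. For the energies, unless something else is named, an energy here is an electronic energy at B3LYP-D3(BJ)/def2-SVP in the gas phase, and a barrier is counted from the minimum at the reactant end of the path.

The place to begin is the reactant end of the path, with attention on the one bond that is to be cleaved. There, 1% into the stretch of the path in which the bonds change, the electronic energy at B3LYP-D3(BJ)/def2-SVP in the gas phase stands at 6.2 kcal/mol above the minimum at the reactant end of the path; C8-C7 is 1.65 Å long (bond order 0.88).

The next thing to settle is the location of the saddle point. According to the calculation, the transition state lies at 61% of the stretch of the path in which the bonds change. A related verdict is available as well: judged by how far the bond changes have come, the transition state is central. On the form of the profile, the path has a single stage. For the cleavage itself, C8-C7 is half changed at 56% of the stretch of the path in which the bonds change.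

Beyond the saddle point the same bond remains the thing to watch, now on the product side of the path. Here, 74% into the stretch of the path in which the bonds change, the electronic energy at B3LYP-D3(BJ)/def2-SVP in the gas phase stands at 27.2 kcal/mol above the minimum at the reactant end of the path; C8-C7 is 2.25 Å long (bond order 0.27).

What these points document is the course of C8-C7 alone. For the three bonds that change their order, no values along the path are available, and nothing is claimed here about their sequence.

There remains the height of the barrier. The path itself yields a barrier of 29.9 kcal/mol in electronic energy above the minimum at the reactant end of the path at B3LYP-D3(BJ)/def2-SVP in the gas phase. A single-point evaluation on the same geometries returns a barrier of 34.9 kcal/mol in electronic energy above the minimum at the reactant end of the path at ωB97M-V/def2-TZVP//B3LYP-D3(BJ)/def2-SVP in the gas phase.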